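`O=[C:7]=[CH:3]C(F)(F)F.CC(C)(C)OC[CH:5]=[O:9]`

The bonds to settle here are C3-C5, C7-O9, C3-C7 and C5-O9, all of them in this drawing: `O=[C:7]=[CH:3]C(F)(F)F.CC(C)(C)OC[CH:5]=[O:9]>>CC(C)(C)OC[C@@H:5]1[C@@H:3](C(F)(F)F)[C:7](=O)[O:9]1`. As drawn, from left to right, this step is a [2+2] cycloaddition of a ketene with a carbonyl compound to a beta-lactone.

The molecule on the left is the ketene. C7 is the central carbon of its two adjacent double bonds, with a terminal oxygen on one side and C3 on the other. C3 carries one hydrogen and a trifluoromethyl group. The other starting molecule is an aldehyde. Its carbonyl carbon C5 bears one hydrogen and a methylene group, and that methylene is joined through an ether oxygen to a tert-butyl group. The product is a single molecule built on a four-membered ring of C3, C5, O9 and C7. C3-C5 is a new bond between the end carbon of the ketene and the aldehyde carbon. C7-O9 is a new bond between the central carbon of the ketene and the aldehyde oxygen. C3-C7 drops to a single bond. C5-O9 drops to a single bond as well. Nothing is gone outright: no atom leaves, and no pair of bonded atoms comes apart. In the ring, C7 is the lactone carbonyl carbon, attached to C3 and O9. C3 bears a hydrogen and the trifluoromethyl group, and C5 bears a hydrogen and the tert-butoxymethyl side chain. C3 and C5 are neighbouring stereocentres, each drawn with a defined configuration.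

All energies are electronic energies in the gas phase; a reaction energy is the difference between the separate, relaxed molecules of the two sides; only the level of the energy changes: the geometries are those of B3LYP-D3(BJ)/def2-SVP. This step's reaction energy is -37.0 kcal/mol at B3LYP-D3(BJ)/def2-SVP and -29.0 kcal/mol at B3LYP-D3(BJ)/def2-TZVP; the shift is +8.0 kcal/mol. Among the 383 steps counted for this class, shifts run from +5.4 kcal/mol to +7.4 kcal/mol in eight cases of ten, with a median of +6.3 kcal/mol; among those counted, this step lies over that span. For a further step of this class, add 6.3 kcal/mol to its reaction energy at B3LYP-D3(BJ)/def2-SVP to estimate the one at B3LYP-D3(BJ)/def2-TZVP, usually to within 1.1 kcal/mol, as far as that span reaches from the median; the margin tells how well the one level can stand in for the other in this class, not how accurate either is. On this step: -37.0 kcal/mol plus 6.3 kcal/mol gives -30.7 kcal/mol; the value computed at B3LYP-D3(BJ)/def2-TZVP is -29.0 kcal/mol, 1.7 kcal/mol away, outside the margin.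

How often such an estimate holds was counted on some computed cases of the class; for further cases it may hold less often.

B3LYP-D3(BJ)/def2-TZVP puts this step's reaction energy too high: on the same geometries ωB97M-V/def2-TZVP gives -36.1 kcal/mol.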